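At the reactant end of the path two separate molecules stand side by side, each with all its drawn bonds intact. One is `C[C:3](C)=[O+:9][O-:2]`: C3 carries two methyl groups and a double bond to O9, O9 is bonded to the terminal O2, O9 bears the formal positive charge and O2 the formal negative one. The other is `Fc1c(F)c(F)c(C[NH2:1])c(F)c1F`: N1 carries H1, a second hydrogen and a methylene group, and that methylene group stands on a benzene ring with five fluorine atoms.

The step as drawn is `C[C:3](C)=[O+:9][O-:2].Fc1c(F)c(F)c(C[NH2:1])c(F)c1F>>C[C:3](C)([O:9][OH:2])[NH:1]Cc1c(F)c(F)c(F)c(F)c1F`.

As drawn, from left to right, this step is an addition of an N-H bond across a carbonyl oxide.

Reading the two sides against each other, two bonds form and one breaks. C3-N1 forms, O2-H1 forms, and N1-H1 breaks. C3-O9 drops to a single bond. On the right both formal charges are gone, and N1 keeps its methylene group and one hydrogen. The fluorinated ring and the two methyl groups take part in none of the drawn changes.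

To follow the atoms along the path, two conventions are needed. Bond orders are Wiberg bond orders in the IAO basis. Unless something else is named, barriers are counted from the complex of the two partners and given in electronic energy, in the gas phase, at B3LYP-D3(BJ)/def2-SVP.

The atoms to watch are C3, N1, O2 and H1, and the three bonds among them. 2% into the stretch of the path in which the bonds change, the electronic energy at B3LYP-D3(BJ)/def2-SVP in the gas phase stands at 7.2 kcal/mol above the complex of the two partners; C3-N1 is 2.34 Å long (bond order 0.15), O2-H1 is 2.03 Å long (0.06), N1-H1 is 1.03 Å long (0.85).

Where does the transition state lie? 29% of the stretch of the path in which the bonds change lies before the transition state. For this saddle point the calculation finds a barrier that comes to 8.3 kcal/mol above the complex of the two partners, in electronic energy at B3LYP-D3(BJ)/def2-SVP in the gas phase. Right beside it stands a barrier that comes to 8.1 kcal/mol above the complex of the two partners, in electronic energy at ωB97M-V/def2-TZVP//B3LYP-D3(BJ)/def2-SVP in the gas phase.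

How far have the bonds changed at that saddle point, and how do the three compare there? The three forming and breaking bonds have made 17% of their change in bond order at the transition state, on average: by that measure (under 40% early, over 60% late) it is early; where it lies on the way, in per cent of the stretch, is another measure. Taken bond by bond, C3-N1 is further along than O2-H1 at the transition state, and C3-N1 is further along than N1-H1 at the transition state.

Do the bonds change together or one after the other? Along the path O2-H1 lags behind C3-N1, and along the path N1-H1 lags behind C3-N1. Along the path O2-H1 and N1-H1 change together. The path runs in one stage.

Where along the stretch does each bond reach its midpoint? C3-N1 is half changed at 45% of the stretch of the path in which the bonds change, O2-H1 is half changed at 68% of that stretch, and N1-H1 is half changed at 68% of that stretch.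

Near the close of the stretch, the atoms to read are again C3, N1, O2 and H1. 98% into the stretch of the path in which the bonds change, the electronic energy at B3LYP-D3(BJ)/def2-SVP in the gas phase stands at 23.0 kcal/mol below the complex of the two partners; C3-N1 is 1.49 Å long (bond order 0.97), O2-H1 is 0.99 Å long (0.75), N1-H1 is 1.76 Å long (0.12).

At 98% of that stretch the path is not yet at its end: the energy there lies 4.2 kcal/mol above the minimum at the product end of the path. For the whole step the calculation gives a reaction energy that comes to -27.2 kcal/mol between the minima at the two ends of the path, in electronic energy at B3LYP-D3(BJ)/def2-SVP in the gas phase.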